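We put `C[C:8](=[CH:5]/N)/[C:9](C)=[C:7](\C)N>>C[C:8]1=[C:9](C)[C:7](C)(N)[CH:5]1N` on the board and begin with the bonds, reading them off the two structures. C7-C5 forms, a new bond between the two ends of the open chain. C9-C7 drops to a single bond, C8-C5 drops to a single bond, and C9-C8 rises to a double bond. C5 carries an amino group and a hydrogen, C7 carries an amino group and a methyl group, and C8 and C9 each carry a methyl group. All of these stay on the same carbons in the drawn product, and the ring we end with has four carbons: C5, C8, C9 and C7.

At the saddle point the reacting atoms form a ring of four atoms. That saddle point and the minima on both sides are optimised at B3LYP-D3(BJ)/def2-SVP, and every other level we look at today is a single point on those same geometries. What does it cost to reach that saddle point? What separates the two ends of the path? And how far does each number differ from level to level?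

The level is B3LYP-D3(BJ)/def2-SVP in the gas phase and the energies are given in electronic energy, unless something else is named; a barrier is counted from the minimum at the reactant end of the path. The climb from the open chain to the saddle point comes out as a 43.2 kcal/mol barrier in electronic energy above the minimum at the reactant end of the path at B3LYP-D3(BJ)/def2-SVP in the gas phase. Between the open chain and the closed ring lies a 12.1 kcal/mol reaction energy in electronic energy between the minima at the two ends of the path at B3LYP-D3(BJ)/def2-SVP in the gas phase.

Now we go through the single points one at a time. We begin with B3LYP/def2-SVP, on the same basis set. Its single points give a 43.4 kcal/mol barrier in electronic energy above the minimum at the reactant end of the path at B3LYP/def2-SVP//B3LYP-D3(BJ)/def2-SVP in the gas phase. For the two ends of the path, we read an 11.5 kcal/mol reaction energy in electronic energy between the minima at the two ends of the path at B3LYP/def2-SVP//B3LYP-D3(BJ)/def2-SVP in the gas phase. Set against B3LYP-D3(BJ)/def2-SVP, B3LYP/def2-SVP//B3LYP-D3(BJ)/def2-SVP moves the barrier, counted from the minimum at the reactant end of the path, by 0.3 kcal/mol, which counts as about the same, both in electronic energy in the gas phase.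

Next we change both functional and basis set with M06-2X/def2-TZVP. On the same structures the calculation has a 46.9 kcal/mol barrier in electronic energy above the minimum at the reactant end of the path at M06-2X/def2-TZVP//B3LYP-D3(BJ)/def2-SVP in the gas phase. The closed ring then stands at a 10.7 kcal/mol reaction energy in electronic energy between the minima at the two ends of the path at M06-2X/def2-TZVP//B3LYP-D3(BJ)/def2-SVP in the gas phase. Set against B3LYP-D3(BJ)/def2-SVP, M06-2X/def2-TZVP//B3LYP-D3(BJ)/def2-SVP raises the barrier, counted from the minimum at the reactant end of the path, by 3.7 kcal/mol, both in electronic energy in the gas phase.

One single point remains, and we ask it the same two questions. The climb to the saddle point comes out as a 45.7 kcal/mol barrier in electronic energy above the minimum at the reactant end of the path at ωB97M-V/def2-TZVP//B3LYP-D3(BJ)/def2-SVP in the gas phase. The closed ring stands at an 8.2 kcal/mol reaction energy in electronic energy between the minima at the two ends of the path at ωB97M-V/def2-TZVP//B3LYP-D3(BJ)/def2-SVP in the gas phase. Set against B3LYP-D3(BJ)/def2-SVP, ωB97M-V/def2-TZVP//B3LYP-D3(BJ)/def2-SVP raises the barrier, counted from the minimum at the reactant end of the path, by 2.5 kcal/mol, both in electronic energy in the gas phase.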